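What has to happen in `C/[N:4]=[N+:8](\C)[N-:1]c1c(F)c(F)c(F)c(F)c1F.[CH:6]#[CH:5]>>C[N:4]1[N:8](C)[N:1](c2c(F)c(F)c(F)c(F)c2F)[CH:5]=[CH:6]1`, and how high is the barrier for it?

Start with the bonds. N4-C6 forms and N1-C5 forms, so two new bonds join the two molecules. No bond breaks: every atom of the reactants is still present in the product, and each keeps the neighbours it had, with two connections added. N4-N8 drops to a single bond. C6-C5 is drawn as a triple bond in acetylene and as a double bond in the product.

Now read the nitrogen compound. It holds a chain of three nitrogens, N4, N8 and N1. N4 carries a methyl group and is double-bonded to N8. N8 sits in the middle of the chain, carries the second methyl group and bears the formal positive charge. N1 bears the formal negative charge and carries the pentafluorophenyl group, a six-membered carbon ring with five fluorines on it. None of the bonds of that ring changes as drawn. The two ends of the chain, N4 and N1, are the atoms that take up the carbons. Acetylene brings two carbons, each with one hydrogen: C6 goes to N4 and C5 goes to N1.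

Count the ring of the product: N4, N8, N1, C5 and C6, five atoms, closed by the two new bonds. Both formal charges are gone, and each nitrogen has three single bonds. Both new bonds belong to the same step, and at the saddle point of that step the reacting atoms form a ring of five atoms. The height of that saddle point comes from the calculation.

Each number in a solvent rests on single points at the gas-phase geometries, in electronic energy at B3LYP-D3(BJ)/def2-SVP, and is set against the gas phase; the barrier is counted from the complex of the two partners; up to 0.5 kcal/mol counts as about the same. The calculation gives a barrier of 16.0 kcal/mol in the gas phase. Acetonitrile raises the barrier by 1.8 kcal/mol in the conductor-like model and raises it by 1.2 kcal/mol in SMD. Toluene raises the barrier by 1.0 kcal/mol in the conductor-like model and leaves it unchanged to the tenth of a kcal/mol in SMD: the second counts as about the same as in the gas phase. Acetonitrile leaves the barrier 0.8 kcal/mol above where toluene leaves it, both in the conductor-like model. Charges are IAO charges. The labelled atoms are the three chain nitrogens N4, N8 and N1 and the two acetylene carbons C6 and C5; at them N4-C6 and N1-C5 form, N4-N8 drops to a single bond, and C6-C5 is drawn triple on the left and double on the right. Signs aside, the labelled atoms bear 0.28 e less charge at the transition state than at the reactant end of the path. Of every 100 steps computed alike whose labelled atoms bear over 0.10 e less charge, signs aside, at the transition state, acetonitrile in the conductor-like model lowers the barrier in 31, leaves it about the same in 35 and raises it in 34: this step is one of the 34 with the higher barrier; in SMD acetonitrile raises this step's barrier.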